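`CCC(=O)[C@H:8]([CH:7]=[CH2:9])[O:4][C:1](C)=[CH2:3]`

If I replace the 2-furyl group on C8 with a propanoyl group, what happens to the barrier of this rearrangement?

Let's begin with the drawings, before any energy. The propanoyl member is `[CH2:9]=[CH:7][C@H:8]([O:4][C:1](=[CH2:3])C)C(=O)CC` and the 2-furyl member is `[CH2:9]=[CH:7][C@H:8]([O:4][C:1](=[CH2:3])C)c1ccco1`. In both, C8 carries a hydrogen, the varied group, the oxygen O4 and the alkene carbon C7, and C7 is doubly bonded to the methylene end C9. On its other side, O4 is joined to C1, which carries a methyl group and a double bond to the methylene end C3.

Now follow the atoms through the step, written here for the propanoyl member: `CCC(=O)[C@H:8]([CH:7]=[CH2:9])[O:4][C:1](C)=[CH2:3]>>CCC(=O)/[CH:8]=[CH:7]/[CH2:9][CH2:3][C:1](C)=[O:4]`. C3-C9 forms and O4-C8 breaks. C1-O4 rises to a double bond, and so does C8-C7, while C3-C1 and C7-C9 each drop to a single bond. The varied group therefore sits directly on C8, an atom that loses a bond. In the propanoyl member, C8 is joined to the carbonyl carbon; in the 2-furyl member, it is joined to a carbon of the five-membered ring, right beside the ring oxygen.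

That leaves three open questions. How high is the barrier with each group? What does each transition state look like? Where does each step end?

Take the barrier to begin with. Unless something else is named, an energy here is an electronic energy at ωB97M-V/def2-TZVP on geometries from B3LYP-D3(BJ)/def2-SVP in the gas phase, and a barrier is counted from the reactant at its lowest located minimum. In the calculation, going from the 2-furyl member to the propanoyl member raises the barrier in electronic energy above the reactant at its lowest located minimum at ωB97M-V/def2-TZVP//B3LYP-D3(BJ)/def2-SVP in the gas phase by 2.5 kcal/mol, from 28.6 kcal/mol to 31.1 kcal/mol.

Next come the transition states, and here the bond orders are of Wiberg's kind, in the IAO basis, at B3LYP-D3(BJ)/def2-SVP. There are two bonds to ask about: O4-C8, at the carbon that carries the varied group, and then C3-C9, whose atom C9 stands two bonds from C8. How far has each come in the two members? The two members are about the same in the mean share of their change in bond order that the two forming and breaking bonds have made, the share of its change in bond order that C3-C9 has made and the share of its change in bond order that O4-C8 has made, all at the transition state.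

Which of the two bonds is further along within each member? At the transition state of the 2-furyl member, O4-C8 is further along than C3-C9, and at the transition state of the propanoyl member, O4-C8 is further along than C3-C9. Where do these saddle points stand on the path? Here the transition state is early in both members. And how evenly do the bonds change? For that, the synchronicity at the transition state of the 2-furyl member, 0.56, is smaller than that at the transition state of the propanoyl member, 0.64.

Now the end of the step, where the new double bond C8-C7 stands beside the varied group and C1 has become a ketone carbon. For the two products, the reaction energy in electronic energy between the separate, relaxed molecules of the two sides at ωB97M-V/def2-TZVP//B3LYP-D3(BJ)/def2-SVP in the gas phase for the 2-furyl member, -25.0 kcal/mol, is lower than that for the propanoyl member, -22.1 kcal/mol.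

Finally, set one further comparison beside the barriers you began with: the barrier in electronic energy above the reactant at its lowest located minimum at B3LYP-D3(BJ)/def2-SVP in the gas phase for the propanoyl member, 24.2 kcal/mol, is higher than that for the 2-furyl member, 21.2 kcal/mol.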